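Two bonds are at stake in `COCc1cccc[n:3]1.C=CC[CH2:5][Cl:7]>>C=CC[CH2:5][n+:3]1ccccc1COC.[Cl-:7]`: N3-C5 forms and C5-Cl7 breaks. The first reactant, `COCc1cccc[n:3]1`, is a six-membered ring that holds one nitrogen and carries a methoxymethyl group on a ring carbon. N3 is that nitrogen, and the group stands on the carbon next to it. The second reactant, `C=CC[CH2:5][Cl:7]`, is a chain of four carbons with a carbon-carbon double bond at one end. C5 is the methylene carbon at the other end, and Cl7 is bonded to it. In `C=CC[CH2:5][n+:3]1ccccc1COC`, C5 is bonded to N3, which bears a formal positive charge, and Cl7 stands alone as `[Cl-]`. The double bond and the methoxymethyl group are drawn alike on both sides of the arrow.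

As drawn, from left to right, this step is a Menshutkin-type alkylation of an azine at nitrogen by an alkyl halide.

The path now has to be followed from the reactant end to the product end, with C5 as the atom to watch. The level is B3LYP-D3(BJ)/ma-def2-SVP (with p functions on hydrogen) in a conductor-like polarizable continuum model of acetonitrile and the energies are given in electronic energy, unless something else is named; a barrier is counted from the complex of the two partners; the geometries were optimised in that medium too. Charges are IAO charges and bond orders are Wiberg bond orders in the IAO basis.

Take N3-C5 and C5-Cl7 as the two distances to read along the way: 26% into the stretch of the path in which the bonds change, the electronic energy at B3LYP-D3(BJ)/ma-def2-SVP (with p functions on hydrogen) in a conductor-like polarizable continuum model of acetonitrile stands at 15.7 kcal/mol above the complex of the two partners; N3-C5 is 2.40 Å long (bond order 0.15), C5-Cl7 is 2.20 Å long (0.65).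

Where does the transition state lie? The transition state lies at 40% of the stretch of the path in which the bonds change.

How high does it stand? The climb comes out as a barrier of 17.5 kcal/mol in electronic energy above the complex of the two partners at B3LYP-D3(BJ)/ma-def2-SVP (with p functions on hydrogen) in a conductor-like polarizable continuum model of acetonitrile. Beside it stands a barrier of 24.4 kcal/mol in electronic energy above the complex of the two partners at ωB97M-V/def2-TZVP//B3LYP-D3(BJ)/ma-def2-SVP (with p functions on hydrogen) in a conductor-like polarizable continuum model of acetonitrile.

How far have the bond changes come at that saddle point? Judged by how far the bond changes have come, the transition state is early.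

Which of the two bonds has come further there? At the transition state, C5-Cl7 is further along than N3-C5.

Do the two bonds change together or one after the other? Along the path C5-Cl7 changes before N3-C5. For C5-Cl7, the calculation finds this: C5-Cl7 reaches half of its change at 40% of the stretch of the path in which the bonds change. On the side of the new bond, N3-C5 reaches half of its change at 58% of that stretch. Along the path the bonds change in one stage.

Now C5 and its two neighbours, N3 and Cl7, come up once again: 51% into the stretch of the path in which the bonds change, the electronic energy at B3LYP-D3(BJ)/ma-def2-SVP (with p functions on hydrogen) in a conductor-like polarizable continuum model of acetonitrile stands at 16.5 kcal/mol above the complex of the two partners; N3-C5 is 2.15 Å long (bond order 0.40), C5-Cl7 is 2.46 Å long (0.34). The point at 51% of that stretch is not the path's end: its energy stands 36.3 kcal/mol above the minimum at the product end of the path. For the step as a whole, the calculation finds a reaction energy in electronic energy between the minima at the two ends of the path at B3LYP-D3(BJ)/ma-def2-SVP (with p functions on hydrogen) in a conductor-like polarizable continuum model of acetonitrile that comes to -19.8 kcal/mol. This step's reaction energy is better taken from ωB97M-V/def2-TZVP, which on the same geometries gives -12.4 kcal/mol.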